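The question is which bonds change, and between which labelled atoms, in the step `O=[C:6]=[C:9](F)F.FC(F)(F)[C:1]#[CH:2]>>O=[C:6]1[C:9](F)(F)[C:1](C(F)(F)F)=[CH:2]1`. C9 of the ketene `O=[C:6]=[C:9](F)F` bears two fluorine atoms and is double-bonded to C6, the carbon that also bears the doubly bonded oxygen atom. C1 of the alkyne `[CH:2]#[C:1]C(F)(F)F` bears the trifluoromethyl group, and C2, the other end of the triple bond, bears a hydrogen atom. The step drawn here, read from left to right, is a [2+2] cycloaddition of a ketene with an alkyne to a cyclobutenone. The answer names two new bonds: C9-C1 forms between the fluorine-bearing carbon of the ketene and the trifluoromethyl-bearing carbon of the alkyne, and C6-C2 forms between the oxygen-bearing carbon and the hydrogen-bearing carbon. C9-C6 drops to a single bond. C2-C1 is a triple bond in the alkyne and a double bond in the product `O=[C:6]1[CH:2]=[C:1](C(F)(F)F)[C:9]1(F)F`. The four-membered carbon ring of that product has C6 as its carbonyl carbon, flanked by C9 and C2, and C1 stands opposite C6. The barriers told here are electronic energies, all at B3LYP-D3(BJ)/def2-SVP; the geometries are those optimised in the gas phase, and a solvent model enters by single-point energies on them; every barrier is taken from the separated molecules. This step's barrier stands at 8.3 kcal/mol in the gas phase and at 7.6 kcal/mol in a conductor-like polarizable continuum model of acetonitrile; that makes a shift of -0.7 kcal/mol. With 80 steps of this class counted, this change of medium moves the barrier by -1.7 kcal/mol in the median; -3.2 kcal/mol to -0.4 kcal/mol covers eight of ten steps; this step is one of the counted; it lies within that span. Where a further step of this class comes in, the barrier in the conductor-like model of acetonitrile is estimated as the one in the gas phase less 1.7 kcal/mol; the margin on that is 1.5 kcal/mol (so far does the span reach from its median); the margin takes up the spread of the shift: how near a continuum model comes to a real solvent is another matter; the margin of this class is larger than half of its median shift (1.5 kcal/mol against 1.7 kcal/mol): in eight of ten counted steps the barrier shifts the same way, by -3.2 kcal/mol at one end and -0.4 kcal/mol at the other. For the step at hand, 8.3 kcal/mol less 1.7 kcal/mol gives 6.6 kcal/mol; in the conductor-like model of acetonitrile the calculation finds 7.6 kcal/mol, and that leaves 1.0 kcal/mol, inside the margin; had nothing been taken off, only 0.7 kcal/mol would lie between the two: this step is served better without the rule.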